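On the left of `c1n(N(c2ccncc2)C)cc(c1)[CH:5]=[O:6].O=[C:11]([OH:2])[C@@H]1CCC[N:7]1[C:1]1=[CH:8]COCC1>>c1(N(C)n2ccc(c2)[C@H:5]([OH:6])[C@@H:8]2COCC/[C:1]2=[N+:7]2/CCC[C@H]2[C:11]([O-:2])=O)ccncc1`, C5 is the aldehyde carbon, double-bonded to O6 and attached to a five-membered ring with one nitrogen. That ring nitrogen is bonded to a second nitrogen, which carries a methyl group and a pyridine ring. In the other partner, C1 and C8 share a double bond inside a six-membered ring that holds one oxygen. C1 carries N7, the nitrogen of the proline ring, and C8 carries one hydrogen. Next to N7 in the proline ring stands the carboxylic acid, with H2 on O2. Across the arrow, C5-C8 forms, O6-H2 forms and H2-O2 breaks. C5-O6 becomes a single bond, C1-C8 falls to a single bond and N7-C1 rises to a double bond, so the product carries a positive charge on N7 and a negative charge on O2.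

The drawing shows an addition of a proline enamine to an aldehyde.

How high is the barrier of this step? Which kind of energy is meant by that height, and from what is it counted?

For the numbers, values are gas-phase electronic energy, counted from the separated molecules, unless said otherwise. Both energies and geometries are those of OrbMol v2, which is a neural network potential. This step faces a barrier of 8.3 kcal/mol in electronic energy above the separated molecules. The path started from a single initial conformer.

Now for the kind of energy. The treatment of low modes after Grimme gives each vibration an entropy between that of a harmonic oscillator and that of a free rotor, closer to the rotor the softer the vibration, while zero-point energy and enthalpy stay harmonic. With that treatment, the step faces a barrier of 23.0 kcal/mol in free energy (298 K, 1 atm, low modes after Grimme) above the isolated molecules. Set beside the electronic figure, the barrier counted from the separate molecules goes up by 14.7 kcal/mol as free energy replaces electronic energy.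

Now for the zero. The two partners can be taken as separated molecules or as a pair lying together. Counting from the complex of both partners instead of the isolated molecules puts 8.5 kcal/mol on the electronic barrier. For the pair, the calculation returns a barrier of 16.8 kcal/mol in electronic energy above the partners' complex. In free energy, the same pair faces a barrier of 17.1 kcal/mol in free energy above the complex of the two partners.

Where does the step lead? This step has a reaction energy of 2.9 kcal/mol in electronic energy from the first minimum to the last (counted from the reactants' complex, not from the isolated molecules). The potential was built to copy ωB97M-V in def2-TZVPD. To agree with DFT on steps of this kind, the energy of the saddle point was lowered by three tenths of a kcal/mol. The electronic energies include no zero-point energy, while a hydrogen moves in this step.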